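Notes to self on one step. What the forecaster could see: the structures, the bonds that change, the level, the medium and the question asked. What it could not see: any number from the calculation.

The step as drawn: `C[C:1]1=[C:3](c2cc(F)cc(F)c2)[CH2:4][CH:7]=[CH:9][CH2:11]1>>C[c:1]1[c:3](-c2cc(F)cc(F)c2)[cH:4][cH:7][cH:9][cH:11]1.[H][H]`. As drawn, from left to right, this step is a loss of dihydrogen from a cyclohexa-1,4-diene to an arene.

Reading the drawing. The ring has six carbons. C1 carries the methyl group and C3 carries the difluorophenyl group, and these two neighbours share one ring double bond. C7 and C9 share the other. C4 stands between C3 and C7, C11 stands between C1 and C9, and these two saturated carbons sit opposite each other in the ring. H4 is on C4 and H11 is on C11. So H4-C4 and C11-H11 break and H4-H11 forms. Neither substituent stands on C4 or C11.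

Now the forecast. The forecaster reasoned that all three bonds would change in one motion. It reasoned that the transition state would have to pay for stretching H4-C4 and C11-H11 while H4-H11 was only partly developed. The forecaster argued that the cost would come from the hydrogens moving out of their tetrahedral positions before the pi system could close. It expected only a small lowering from the methyl and difluorophenyl groups because neither was attached to the breaking bonds. The forecaster pictured H4-H11 at a distance between a free hydrogen molecule and a nonbonded contact. It expected H4-C4 to be clearly stretched beyond a normal length. The forecaster concluded that the transition state would be central because breaking and making should be roughly balanced and the ring should be only partly aromatized.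

On to the calculation, beginning with the shape of the path. The path has a single stage, and the saddle point carries a single imaginary frequency of 1430i cm-1.

Now the geometry, atom by atom. C4 comes into the step with H4-C4 at 1.11 Å at the reactant end of the path. The optimised structure has H4-C4 at 1.50 Å at the transition state. The forecast of 1.48 Å for H4-C4 was 0.02 Å too short, which counts as a hit. On the opposite carbon, the computed saddle point has C11-H11 at 1.50 Å.

Next the forming bond, whose path closes with H4-H11 at 0.76 Å at the product end of the path. Back at the saddle point, the calculation finds H4-H11 at 1.03 Å at the transition state. The forecast of 1.02 Å for H4-H11 was 0.01 Å too short, which counts as a hit.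

What does the electronic side look like there? By bond order is meant the Wiberg bond order in the IAO basis, by charge the IAO charge, at B3LYP-D3(BJ)/def2-SVP. The three reacting bonds stand at an H4-H11 bond order of 0.43 at the transition state, an H4-C4 bond order of 0.46 and a C11-H11 bond order of 0.46. The two drawn double bonds of the ring show a C3-C1 bond order of 1.60 and a C9-C7 bond order of 1.69. Of the drawn single bonds, C4 has a C4-C3 bond order of 1.15 and a C4-C7 bond order of 1.20, and C11 has a C1-C11 bond order of 1.17 and a C11-C9 bond order of 1.20. On the hydrogen at C4, the reactant has a charge of 0.13 e on H4 at the reactant end of the path, and the saddle point has a charge of 0.03 e on H4 at the transition state. In the motion itself, H4-H11 makes up 47% of the stretching of the three forming and breaking bonds in the imaginary mode.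

Where on the path does this structure stand? H4-C4 has made 50% of its change in bond order at the transition state, and C11-H11 has made 51% of its change in bond order. H4-H11 has made 43% of its change in bond order. Along the path C11-H11 and H4-C4 change together. The three forming and breaking bonds have made 48% of their change in bond order on average at the transition state, and the blind forecast that the transition state would be central holds: this is a central transition state.

Last question: how high is the climb? Energies are given in electronic energy at B3LYP-D3(BJ)/def2-TZVP//B3LYP-D3(BJ)/def2-SVP in the gas phase, unless something else is named, and a barrier is counted from the minimum at the reactant end of the path. Over the whole step the calculation arrives at a reaction energy in electronic energy between the minima at the two ends of the path at B3LYP-D3(BJ)/def2-TZVP//B3LYP-D3(BJ)/def2-SVP in the gas phase that comes to -4.0 kcal/mol. Going from the gas phase to the SMD (solvation model based on density) continuum model of acetonitrile at B3LYP-D3(BJ)/def2-SVP, in electronic energy, moves the barrier, counted from the reactant at its lowest located minimum, by 0.1 kcal/mol, which counts as about the same. Likewise, going from the gas phase to the SMD (solvation model based on density) continuum model of toluene at B3LYP-D3(BJ)/def2-SVP, in electronic energy, moves the barrier, counted from the reactant at its lowest located minimum, by 0.1 kcal/mol, which counts as about the same. For the climb itself, the barrier in electronic energy above the minimum at the reactant end of the path in the gas phase, always with the saddle point and the minima on both sides as optimised at B3LYP-D3(BJ)/def2-SVP, comes to 45.2 kcal/mol at B3LYP-D3(BJ)/def2-SVP, 50.1 kcal/mol at B3LYP/6-31G(d), 49.2 kcal/mol at ωB97M-V/def2-TZVP, 50.5 kcal/mol at ωB97X-D/def2-SVP and 45.7 kcal/mol at B3LYP-D3(BJ)/def2-TZVP. The blind forecast of 41.0 kcal/mol for the barrier in electronic energy above the minimum at the reactant end of the path at B3LYP-D3(BJ)/def2-TZVP//B3LYP-D3(BJ)/def2-SVP in the gas phase was 4.7 kcal/mol too low.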